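How far does the barrier of this step differ from one level of theory to the next, when the structures stay the same?

Let us begin with the bonds, reading them off the reaction as drawn: `C[C@@H:3]1[CH:5]=[C:2](Br)[CH2:4][N:6]=[N:1]1>>C/[CH:3]=[CH:5]/[C:2](Br)=[CH2:4].[N:6]#[N:1]`. Two bonds break, C3-N1 and C4-N6. C3-C5 rises to a double bond, C2-C4 rises to a double bond, and C5-C2 drops to a single bond. N6-N1, a double bond in the ring, ends as the triple bond of `N#N`. The ring of six atoms carries the bromine on C2 and the methyl group on C3, and both stay in place on `C=C(Br)/C=C/C`. One molecule becomes two, and atoms that were apart stay apart.

As drawn, from left to right, this step is a retro-Diels-Alder loss of dinitrogen from a 3,6-dihydropyridazine to a diene.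

The saddle point and the minima on both sides were optimised at B3LYP-D3(BJ)/def2-SVP in gas phase. Every other level in this answer is a single point on those geometries. Now your question divides in three. What does each other level do to the barrier? How high is the barrier at each level? And what is the reaction energy at each?

For the numbers, energies are given in electronic energy at B3LYP-D3(BJ)/def2-SVP in the gas phase, unless something else is named, and a barrier is counted from the reactant at its lowest located minimum.

Begin with the level that keeps the functional and the basis set and lacks the dispersion term. At B3LYP-D3(BJ)/def2-SVP, in electronic energy, the D3(BJ) dispersion term moves the barrier, counted from the reactant at its lowest located minimum, by 0.1 kcal/mol, which counts as about the same. Next the functional and its dispersion term stay, and the basis set is exchanged. Set against B3LYP-D3(BJ)/def2-SVP, B3LYP-D3(BJ)/6-31G(d)//B3LYP-D3(BJ)/def2-SVP moves the barrier, counted from the reactant at its lowest located minimum, by 0.9 kcal/mol, which counts as about the same, both in electronic energy in the gas phase. Then functional and basis set are both exchanged. Set against B3LYP-D3(BJ)/def2-SVP, M06-2X/def2-TZVP//B3LYP-D3(BJ)/def2-SVP raises the barrier, counted from the reactant at its lowest located minimum, by 2.1 kcal/mol, both in electronic energy in the gas phase. That basis set now goes with another functional. Set against B3LYP-D3(BJ)/def2-SVP, PBE0-D3(BJ)/def2-TZVP//B3LYP-D3(BJ)/def2-SVP raises the barrier, counted from the reactant at its lowest located minimum, by 2.3 kcal/mol, both in electronic energy in the gas phase. Finally, the basis set of the geometry's own level stands with yet another functional. Set against B3LYP-D3(BJ)/def2-SVP, ωB97X-D/def2-SVP//B3LYP-D3(BJ)/def2-SVP raises the barrier, counted from the reactant at its lowest located minimum, by 5.4 kcal/mol, both in electronic energy in the gas phase.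

Now the barriers themselves, in the same order, with the geometry's own level at the head. Keeping the structures of the saddle point and of the minima on both sides as B3LYP-D3(BJ)/def2-SVP gave them, the barrier in electronic energy above the reactant at its lowest located minimum in the gas phase is 8.8 kcal/mol at B3LYP-D3(BJ)/def2-SVP, 8.8 kcal/mol at B3LYP/def2-SVP, 7.9 kcal/mol at B3LYP-D3(BJ)/6-31G(d), 10.9 kcal/mol at M06-2X/def2-TZVP, 11.1 kcal/mol at PBE0-D3(BJ)/def2-TZVP and 14.2 kcal/mol at ωB97X-D/def2-SVP.

The reaction energies remain, taken in that order again. The geometry's own level has a reaction energy in electronic energy between the separate, relaxed molecules of the two sides at B3LYP-D3(BJ)/def2-SVP in the gas phase that comes to -32.9 kcal/mol. Beside it stands a reaction energy in electronic energy between the separate, relaxed molecules of the two sides at B3LYP/def2-SVP//B3LYP-D3(BJ)/def2-SVP in the gas phase that comes to -37.1 kcal/mol. The exchanged basis set brings a reaction energy in electronic energy between the separate, relaxed molecules of the two sides at B3LYP-D3(BJ)/6-31G(d)//B3LYP-D3(BJ)/def2-SVP in the gas phase that comes to -31.6 kcal/mol. Next comes a reaction energy in electronic energy between the separate, relaxed molecules of the two sides at M06-2X/def2-TZVP//B3LYP-D3(BJ)/def2-SVP in the gas phase that comes to -38.7 kcal/mol. After that the calculation arrives at a reaction energy in electronic energy between the separate, relaxed molecules of the two sides at PBE0-D3(BJ)/def2-TZVP//B3LYP-D3(BJ)/def2-SVP in the gas phase that comes to -29.4 kcal/mol. The sequence ends with a reaction energy in electronic energy between the separate, relaxed molecules of the two sides at ωB97X-D/def2-SVP//B3LYP-D3(BJ)/def2-SVP in the gas phase that comes to -30.3 kcal/mol.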